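Let us begin with the groups at the reacting atoms, and you can read them off this drawing: `CS[C:7](=[S:1])[O:6][c:5]1ccccc1-c1ccncc1>>CS[C:7]([S:1][c:5]1ccccc1-c1ccncc1)=[O:6]`. As drawn, from left to right, this step is a 1,3 shift of an aryl group from oxygen to sulfur in O-aryl thiono compounds.

What do you find on the left? The reactant has a central carbon, C7, with three partners: S1 through a double bond, O6 through a single bond, and the sulfur of a methylthio group. S1 has C7 as its one partner, while O6 has two, C7 and C5. C5 is a carbon of a benzene ring and carries no hydrogen.

What stands next to C5? The neighbouring ring carbon bears a pyridine ring, joined through the carbon opposite the pyridine nitrogen. The other four positions of the benzene ring carry hydrogen. Both rings in this biaryl unit are six-membered.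

And on the right? The product is an isomer of the reactant in which sulfur, and no longer oxygen, is bonded to the benzene ring. A carbonyl group, made up of C7 and O6, stands between the methylthio group and S1. S1 now has two carbon partners, C7 and C5, and O6 has C7 as its one partner.

Which bonds are new, and which are gone? C5-S1 is the new bond, between the ring carbon and sulfur. C5-O6 breaks, and with it the link from the ring to oxygen is lost. At the central carbon, O6-C7 rises to a double bond. C7-S1 drops to a single bond.

One set of geometries, optimised at B3LYP-D3(BJ)/def2-SVP, serves both levels; each reaction energy is taken between the reactant and the product, each at its lowest located minimum; the comparison is of electronic energies in the gas phase. At B3LYP-D3(BJ)/def2-SVP this step's reaction energy is -12.4 kcal/mol; at ωB97M-V/def2-TZVP it is -13.6 kcal/mol: a shift of -1.2 kcal/mol. Over 253 counted steps of this class, the shift has a median of -1.4 kcal/mol, eight of ten from -1.9 kcal/mol to -1.0 kcal/mol; this step is among those counted and lies inside that span. As to a further step of the class, its reaction energy at B3LYP-D3(BJ)/def2-SVP less 1.4 kcal/mol stands for the one at ωB97M-V/def2-TZVP, with a margin of 0.5 kcal/mol, as far as that span reaches from the median; what the margin covers is the shift's spread among the counted steps, not the error of either level. Worked on this step, -12.4 kcal/mol less 1.4 kcal/mol makes -13.8 kcal/mol; at ωB97M-V/def2-TZVP the calculation gives -13.6 kcal/mol; the difference, 0.2 kcal/mol, is inside the margin; taken over unchanged, the value at B3LYP-D3(BJ)/def2-SVP would lie 1.2 kcal/mol from the one at ωB97M-V/def2-TZVP.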